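In the cycloaddition of `[S-][N+]#CC1CCC1` with `C#CC(C)(C)C`, which orientation of the alkyne has the lower barrier, and by how much?

The structures come first. In `C1CC([C:3]#[N+:5][S-:4])C1` a cyclobutyl group sits on C3, N5 stands in the middle of the chain, and S4 at the other end carries no substituent, with a formal negative charge on S4 and a formal positive charge on N5. In `CC(C)(C)[C:1]#[CH:9]` a tert-butyl group sits on C1, and C9 carries a hydrogen atom and nothing else.

The two ends of the chain, C3 and S4, must bond to the two alkyne carbons, and there are two ways of doing that. On the substituted carbon at sulfur path, C3-C9 forms and S4-C1 forms, as in `C1CC([C:3]#[N+:5][S-:4])C1.CC(C)(C)[C:1]#[CH:9]>>CC(C)(C)[c:1]1[s:4][n:5][c:3](C2CCC2)[cH:9]1`. On the substituted carbon at carbon path, C3-C1 forms and S4-C9 forms, as in `C1CC([C:3]#[N+:5][S-:4])C1.CC(C)(C)[C:1]#[CH:9]>>CC(C)(C)[c:1]1[c:3](C2CCC2)[n:5][s:4][cH:9]1`. Either way one new carbon-carbon bond and one new carbon-sulfur bond appear. Each product is a five-membered ring of sulfur, nitrogen and three carbons. In `CC(C)(C)[c:1]1[cH:9][c:3](C2CCC2)[n:5][s:4]1` C9 stands between the ring carbons that bear the two alkyl groups, and in `CC(C)(C)[c:1]1[cH:9][s:4][n:5][c:3]1C1CCC1` those two ring carbons, C1 and C3, are bonded directly.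

The forecaster reasoned from two effects. It reasoned that the highest filled orbital of the nitrile sulfide would be concentrated on sulfur. The forecaster thought that the alkyl group would push filled density toward C9 and leave C1 as the better acceptor site. It reasoned that the stronger orbital match would be S4 to C1 and C3 to C9. The forecaster argued that sulfur would accommodate the tert-butyl group comfortably at a long bond. The other orientation should bring the tert-butyl group into direct contact with the cyclobutyl group as C3-C1 forms. The forecaster expected that the substituted carbon at sulfur path would have the lower barrier, and it reasoned that the two effects combined would fix the size of the gap.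

Unless something else is named, an energy here is an electronic energy at ωB97M-V/def2-TZVP on geometries from B3LYP-D3(BJ)/def2-SVP in the gas phase, and a barrier is counted from the separated molecules. On the choice of path, the blind forecast that the substituted carbon at sulfur path would have the lower barrier holds: the barrier in electronic energy above the separated molecules at ωB97M-V/def2-TZVP//B3LYP-D3(BJ)/def2-SVP in the gas phase on the substituted carbon at carbon path, 15.5 kcal/mol, is higher than that on the substituted carbon at sulfur path, 11.0 kcal/mol. The blind forecast of 2.5 kcal/mol for the gap by which the substituted carbon at sulfur path would lie below the other, both barriers taken in electronic energy above the separated molecules at ωB97M-V/def2-TZVP//B3LYP-D3(BJ)/def2-SVP in the gas phase, came out 2.0 kcal/mol too small, which counts as a hit.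

The substituted carbon at sulfur path is favoured over the substituted carbon at carbon path, of the paths computed. In the calculation, the barrier in electronic energy above the separated molecules at ωB97M-V/def2-TZVP//B3LYP-D3(BJ)/def2-SVP in the gas phase of the substituted carbon at sulfur path lies 4.5 kcal/mol below that of the substituted carbon at carbon path.

Where do the two transition states stand along their paths? The transition state is early in both paths. Bond orders are Wiberg bond orders in the IAO basis, at B3LYP-D3(BJ)/def2-SVP.

How long are the forming bonds at each saddle point, and how far has each come? The optimised structure has lengths of 2.22 Å for C3-C9 and 2.99 Å for S4-C1 at the transition state of the substituted carbon at sulfur path. C3-C9 has made 20% of its change in bond order, and S4-C1 has made 15% of its change in bond order.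

The same two questions now go to the other orientation, where the alkyne carbons have exchanged their partners. The optimised structure there shows lengths of 2.44 Å for C3-C1 and 2.63 Å for S4-C9 at the transition state of the substituted carbon at carbon path. C3-C1 has made 19% of its change in bond order, and S4-C9 has made 21% of its change in bond order. S4-C9 and C3-C1 are about equally far along at the transition state of the substituted carbon at carbon path.

The energies on the geometries' own level make a second pair of values to set side by side: the barrier in electronic energy above the separated molecules at B3LYP-D3(BJ)/def2-SVP in the gas phase on the substituted carbon at carbon path, 11.0 kcal/mol, is higher than that on the substituted carbon at sulfur path, 5.6 kcal/mol.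

On the product side, the reaction energy in electronic energy between the separate, relaxed molecules of the two sides at ωB97M-V/def2-TZVP//B3LYP-D3(BJ)/def2-SVP in the gas phase on the substituted carbon at carbon path, -82.1 kcal/mol, is higher than that on the substituted carbon at sulfur path, -84.7 kcal/mol.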